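In `O=C[CH:7]=[CH2:1].C[C:8](=[O:9])[O:6][OH:4]>>O=C[C@@H:7]1[CH2:1][O:4]1.C[C:8]([OH:9])=[O:6]`, three bonds have to be made, C1-O4, C7-O4 and H4-O9, and two have to be broken, O4-H4 and O4-O6. One partner, `[CH2:1]=[CH:7]C=O`, is an unsaturated aldehyde: C7 carries the formyl group and is double-bonded to C1, a methylene end. The other partner, `C[C:8](=[O:9])[O:6][OH:4]`, is a peroxy acid: C8 carries the methyl group, is double-bonded to O9 and single-bonded to O6, and the chain runs on from O6 to O4, which holds H4. Of the three oxygens of this acid, O4 is the one transferred to the carbon-carbon double bond, while O6 and O9 stay on C8. O4 ends up attached to both C1 and C7, so a three-membered ring of C1, C7 and O4 closes. C1-C7 drops to a single bond, and the product `O=C[C@@H:7]1[CH2:1][O:4]1` has the formyl group on the ring carbon C7. O4 has two carbon neighbours in that ring, so O4-H4 breaks, and H4 goes over to O9, where H4-O9 forms. O4-O6 breaks, and O6 has C8 as its only neighbour in the second product. O6-C8 rises to a double bond and C8-O9 drops to a single bond. The result is `C[C:8](=[O:6])[OH:9]`, acetic acid, in which O9 bears the former H4 and O6 is the carbonyl oxygen. Eight bonds thus change in the same step: three form, two break, and three change their order. The formyl group and the methyl group are carried through unchanged as drawn. In the transition state of this step, the formyl group's carbonyl is s-trans to the reacting C1-C7 double bond. What remains to ask is how high this saddle point stands above the complex of the two partners.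

No structure was relaxed in a solvent: each number there rests on single points at the gas-phase geometries and is set against the gas phase; energies are electronic, at B3LYP-D3(BJ)/def2-SVP, the barrier counted from the complex of the two partners; 0.5 kcal/mol or less counts as about the same. For the whole of this change, the calculation gives a barrier of 21.6 kcal/mol in the gas phase. For acetonitrile, the conductor-like model lowers the barrier by 1.6 kcal/mol; SMD lowers it by 1.2 kcal/mol. C1 and C7 are the two carbons that O4 bridges in the ring as drawn. For toluene, the conductor-like model lowers the barrier by 0.8 kcal/mol; SMD lowers it by 0.6 kcal/mol. Acetonitrile leaves the barrier 0.8 kcal/mol below where toluene leaves it, both in the conductor-like model. By charge is meant the IAO charge. The named atoms are, as drawn, C1 and C7 of the carbon-carbon double bond, O4 and O6 of the peroxide link, H4 of the acid, and C8 and O9 of the carbonyl group; at them C1-O4, C7-O4 and H4-O9 form, O4-H4 and O4-O6 break, O6-C8 rises to a double bond, and C1-C7 and C8-O9 drop to single bonds. Signs aside, the named atoms bear about as much charge at the transition state as at the reactant end of the path. In every 100 steps computed alike whose named atoms bear about as much charge, signs aside, at the transition state, acetonitrile in the conductor-like model lowers the barrier in 51, raises it in 16 and leaves it about the same in 33: this step belongs to the 51 with the lower barrier; in SMD acetonitrile lowers this step's barrier.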